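`C[Si](C)(C)[N:1]=[N+:3]=[N-:2].N#CC[CH:7]=[CH2:8]>>C[Si](C)(C)[N:1]1[N:3]=[N:2][CH2:8][C@@H:7]1CC#N`

`Fc1ccc([N:1]=[N+:3]=[N-:2])cc1.N#CC[CH:7]=[CH2:8]>>N#CC[C@H:7]1[N:1](c2ccc(F)cc2)[N:3]=[N:2][CH2:8]1`

The pair shown is made of two reactions of a single class: each time, from left to right as drawn, a 1,3-dipolar cycloaddition of an azide to an alkene.

The alkene partner is the same in both reactions: a terminal double bond between C7 and C8, with C7 carrying a methylene that ends in a cyano group. On the left-hand side of the trimethylsilyl member stand two separate molecules, this alkene and trimethylsilyl azide. On the left-hand side of the 4-fluorophenyl member stand this alkene and 4-fluorophenyl azide. Each azide is a chain of three nitrogens, running N1, N3, N2, drawn with a plus charge on N3 and a minus charge on N2. The right-hand side of each member is one molecule with a ring of five atoms, N1, N3, N2, C8 and C7, and it carries no formal charges. Two bonds are new there: N1-C7 forms and N2-C8 forms. N1-N3 drops to a single bond, and C7-C8 drops to a single bond; no link between two atoms is gone outright. The one group that is changed sits directly on N1, an atom whose bonds change, on both sides of each reaction. In the trimethylsilyl member, silicon is the atom bonded to N1. In the 4-fluorophenyl member, a ring carbon is bonded to N1, and the fluorine stands further off, at the opposite end of that ring.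

Lower means more negative or less positive, and a lower member is named only where the two differ by more than 1.0 kcal/mol; both reaction energies are defined alike: the difference between the separate, relaxed molecules of the two sides, with the left-hand side subtracted; the four numbers rest on the structures optimised in the gas phase; neither the kind of energy nor the level changes: each number is an electronic reaction energy at B3LYP-D3(BJ)/def2-SVP.

The trimethylsilyl member's reaction energy in the gas phase amounts to -23.3 kcal/mol, the 4-fluorophenyl member's to -27.8 kcal/mol; the 4-fluorophenyl member's reaction energy is the lower of the two, by 4.5 kcal/mol.

Taken in a conductor-like polarizable continuum model of toluene, the reaction energy is -23.7 kcal/mol in the trimethylsilyl member's case and -28.9 kcal/mol in the 4-fluorophenyl member's, so that the 4-fluorophenyl member lies 5.2 kcal/mol lower.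

On paper, the 4-fluorophenyl member's reaction forwards and the trimethylsilyl member's backwards add up to an exchange, whose energy is the 4-fluorophenyl member's reaction energy less the trimethylsilyl member's.

As the medium changes, the trimethylsilyl member's reaction energy shifts by -0.4 kcal/mol, the 4-fluorophenyl member's by -1.1 kcal/mol: the difference goes from -4.5 kcal/mol to -5.2 kcal/mol, a change of 0.7 kcal/mol.

In this class, where 837 pairs of 758 reactions are counted, this change of medium shifts a reaction energy by 0.5 kcal/mol and the difference within a pair by 0.3 kcal/mol, median sizes; in eight pairs out of ten the difference changes by at most 0.7 kcal/mol; a lower member is named in the gas phase in 574 pairs; in the conductor-like model of toluene that member stays lower in 541, gives way in none, and the call is too close in 33; this pair was itself counted for the class.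

If a pair is a new one of this class, carry the difference in the gas phase over unchanged; eight times out of ten the difference in the conductor-like model of toluene lies within 0.7 kcal/mol of that; of the 574 ranked pairs the ranking survives in 541; a difference changes by 0.3 kcal/mol in the median, a reaction energy on its own shifts by 0.5 kcal/mol: more, though not twice as much; the counts compare one setting with the other and give no verdict on the continuum model.

This pair: a change of 0.7 kcal/mol in the difference, within the 0.7 kcal/mol that covers eight pairs in ten; the ranking is the same both times: the 4-fluorophenyl member lies lower in the gas phase and in the conductor-like model of toluene.

How often such an estimate holds was counted on some computed cases of the class; for further cases it may hold less often.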